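`FC(F)(F)OC[C:1]#[CH:3].Cl[B:4](Cl)[Cl:6]>>FC(F)(F)OC/[C:1](=[CH:3]/[B:4](Cl)Cl)[Cl:6]`

`FC(F)C[C:1]#[CH:3].Cl[B:4](Cl)[Cl:6]>>FC(F)C/[C:1](=[CH:3]/[B:4](Cl)Cl)[Cl:6]`

The two reactions shown share their class: either one, taken from left to right as drawn, is a haloboration of an alkyne, boron and the halogen adding to one side over four centres.

One group is exchanged between the two structures: the trifluoromethoxy member carries a trifluoromethoxy group where the difluoromethyl member carries a difluoromethyl group. On the left-hand side of each reaction stand two separate molecules: a terminal alkyne, whose triple bond joins C1 to C3, and boron trichloride, with its boron labelled B4 and one of its three chlorines labelled Cl6. On the right-hand side of each stands one molecule. Two bonds are new there: C3-B4 forms, and C1-Cl6 forms. One bond is gone: B4-Cl6 breaks. C3-C1 drops to a double bond. C1 now carries the chlorine Cl6, and C3 carries the boron with its two other chlorines. The changed group is bonded to a methylene carbon, and that methylene carbon is bonded to C1. The group stands further off from the atoms whose bonds change: on both sides of each reaction, one methylene carbon lies between it and C1. The trifluoromethoxy member has the group attached through its oxygen, the difluoromethyl member through its carbon.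

Which member has the lower, that is the more negative, reaction energy is said only for differences above 1.0 kcal/mol; one definition serves both members: right-hand side less left-hand side, taken between the separate, relaxed molecules of the two sides; the four reaction energies are computed at B3LYP-D3(BJ)/def2-SVP for the gas phase; the same structures, optimised at B3LYP-D3(BJ)/def2-SVP, are used for both kinds of energy, and the harmonic frequencies come from that level; each free energy is that of ideal gases at 1 atm and 298.15 K; two molecules end as one in both reactions: translation and rotation are given up for vibration, a loss of entropy that the free energy counts and the electronic energy does not.

For the reaction energy in electronic energy the calculation returns -25.2 kcal/mol for the trifluoromethoxy member and -23.1 kcal/mol for the difluoromethyl member: a difference of 2.1 kcal/mol, and the trifluoromethoxy member lies lower.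

In free energy the trifluoromethoxy member shows a reaction energy of -11.5 kcal/mol, the difluoromethyl member one of -9.6 kcal/mol: a difference of 1.9 kcal/mol, and the trifluoromethoxy member lies lower.

The difference, the difluoromethyl member's reaction energy less the trifluoromethoxy member's, is what a formal exchange would cost or give: the difluoromethyl member's reaction forwards together with the trifluoromethoxy member's backwards.

The shifts from electronic energy to free energy are +13.7 kcal/mol (the trifluoromethoxy member) and +13.5 kcal/mol (the difluoromethyl member); with its sign, the difference is +2.1 kcal/mol before and +1.9 kcal/mol after the change, 0.2 kcal/mol apart.

The count for this class covers 52 pairs built from 61 reactions: the median shift of a reaction energy is 14.0 kcal/mol in size, the median change of a difference 0.4 kcal/mol; eight in ten differences change by 0.8 kcal/mol or less; of 28 pairs with a lower member in electronic energy, that member is still the lower in free energy in 25, the other one in none, and the call is too close in 3; this pair is one of the pairs counted for the class.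

On a further pair from this class, the difference in electronic energy serves as the estimate in free energy, to within 0.8 kcal/mol eight times out of ten; the ranking is kept in 25 of 28 ranked pairs; a difference changes by 0.4 kcal/mol in the median, a reaction energy on its own shifts by 14.0 kcal/mol: at least twice as much; the 0.8 kcal/mol reflects how the differences scatter, not how accurate the harmonic treatment is.

Carried over unchanged, this pair's difference would be off by 0.2 kcal/mol, within the 0.8 kcal/mol allowed; the trifluoromethoxy member stays the lower member, in electronic energy and in free energy.

How often such an estimate holds was counted on some computed cases of the class; for further cases it may hold less often.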